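`O=C1CSC2(N1Cc1oc(-c3ccccc3)cc1)C[CH2:2][N:3]([CH2:1]C2)[C:5]([C@H:6]([CH3:7])Cl)=[O:4]`

I start with C5-N3, the bond that moves. `O=C1CSC2(N1Cc1oc(-c3ccccc3)cc1)C[CH2:2][N:3]([CH2:1]C2)[C:5]([C@H:6]([CH3:7])Cl)=[O:4]` C5 carries O4 and C6, and C6 carries chlorine and the methyl C7. N3 sits in a six-membered ring, with the methylenes C1 and C2 on either side of it. That ring ends in a spiro carbon shared with a five-membered ring holding sulfur. A phenyl-bearing furan hangs from that ring's nitrogen through a methylene. No bond forms or breaks: this is a rotation about the carbon-nitrogen bond of a tertiary amide. I follow C1 and C2, the labels that tell the two forms apart. A neural network potential named OrbMol v2 supplied the energies and coordinates.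

The forecaster had the drawing, the type of step and a note on the start, and no number. It reasoned that N3 fed its lone pair into the carbonyl, and that turning the bond broke this overlap, leaving N3 pyramidal and the axis stretched toward a plain single bond. It took a gas-phase dialkyl amide as its baseline and weighed a pair of opposing influences: the chlorine on C6 made the carbonyl a better acceptor and pushed the barrier up, while the branched C6 crowded the ring methylene on its side, a strain that twisting relieved. It judged that these roughly cancelled, and that C6 could turn during the motion to keep the dipoles of chlorine and carbonyl reasonable. For the end state it saw C1 and C2 as almost equivalent ring methylenes, told apart only by the remote spiro centre with its sulfur and nitrogen arms and its furanylmethyl group. That centre lay too far away to matter much, it thought, so it put the rotamers almost level in energy, with the end slightly above the start if the start was the better minimum.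

Now I turn to the calculation. Values are gas-phase electronic energy, counted from the starting form, if nothing else is said. The path climbs to a saddle point 17.6 kcal/mol above the start in electronic energy, and I also get a barrier of 17.7 kcal/mol in free energy (298 K, one atmosphere, low modes treated after Grimme). The barrier comes from a single initial conformer. For the barrier in electronic energy the guess came to 15.5 kcal/mol, 2.1 kcal/mol too low. The second minimum sits 2.6 kcal/mol above the first in electronic energy. The free energy of the step at 298 K comes to 2.3 kcal/mol. I also read off a return barrier of 15.0 kcal/mol in electronic energy. The forecast of 0.2 kcal/mol for the end minus the start in electronic energy turned out 2.4 kcal/mol too low. OrbMol v2 approximates ωB97M-V with def2-TZVPD.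

Next I go through the atoms. C1 and C2 trade places: C1 is on the side of O4 at the start, C2 at the end. The dihedral angle O4-C5-N3-C2 runs from about 170° at the start to 64° at the saddle point and to about 0° at the end. The dihedral angle O4-C5-N3-C1 reads -63° at the transition state, against about 5° at the start and about 180° at the end. At the transition state both groups on N3 lean toward O4, one on each face of the carbonyl plane. C5-N3 moves from 1.36 Å at the start to 1.43 Å in the transition state and to 1.36 Å at the end. For the axis at the saddle point the guess stood at 1.44 Å, 0.01 Å too long. The sum of the three bond angles at N3 goes from 359° at the start to about 335° at the saddle point and to 360° at the end. At the start C5-O4 is 1.22 Å, at the transition state 1.20 Å, at the end 1.22 Å. C6-C5 turns as well on the way. At the start the torsion angle C7-C6-C5-O4 is about 15°, at the transition state 111°, at the end about -110°. Just one of the two paths over the top was calculated.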